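Every bond stays in place on both sides of this step. Same atoms, same partners. The drawing serves for both ends: `CC(N1CCN(c2c[cH:5][c:7](c(c2)F)[NH:4][C:1](=[O:6])[c:2]2ccc(c[cH:8]2)-c2ccccn2)CC1)C`. What happens here is a turn around the bond from carbon to nitrogen of an N-aryl amide. I read the moving part off the labels. C1-N4 joins the carbonyl carbon to the amide nitrogen. N4 carries H4 and, through C7, a fluorinated benzene ring with a piperazine at its far side. C1 carries O6 and, through C2, a benzene ring that bears a pyridine ring. H4 and C7 trade places: H4 is on the side of O6 in the starting form, C7 in the final form. I take my numbers from one place. The neural network potential OrbMol v2 supplied the energies and structures.

The forecaster read the start as the less favoured arrangement, with the rings facing each other across the amide, and the end as the usual extended amide, and called the step downhill. It gave the end extra credit for a flatter arrangement at the nitrogen, with the ortho fluorine near H4 and the hydrogen on C5 touching O6, while the start kept some attraction between its rings. For the barrier it looked to the loss of conjugation between the nitrogen lone pair and the carbonyl. It judged that conjugation already weakened, as the lone pair also leaks into its ring and the benzoyl ring donates to the carbonyl. A normal amide barrier was therefore trimmed, and the higher start trimmed the climb further. At the saddle it pictured C1-N4 losing its partial double bond character and the nitrogen turning pyramidal, with the bond stretching.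

Now the numbers. Barriers count from the first minimum, as gas-phase electronic energy. I get an 11.6 kcal/mol barrier. The barrier belongs to one initial conformer. On the barrier the forecaster said 13.0 kcal/mol, which is 1.4 kcal/mol too high. The profile also carries a return barrier of 14.7 kcal/mol. Counted from the start, the final form is 3.1 kcal/mol lower. The guess of -4.0 kcal/mol for end minus start ended up 0.9 kcal/mol too low.

Geometry next. In the starting form C1-N4 is 1.37 Å, at the top of the barrier 1.45 Å, in the final form 1.37 Å. The guess of 1.43 Å for the axis at the saddle point proved 0.02 Å too short. C1-O6 runs from 1.22 Å in the starting form to 1.20 Å at the top of the barrier and to 1.22 Å in the final form. I turn to the angles. In the starting form the angle sum at N4 is 360°, at the top of the barrier about 335°, in the final form 360°. In the starting form the torsion O6-C1-N4-H4 is about 10°, at the top of the barrier 67°, in the final form about 170°. In the starting form the dihedral angle O6-C1-N4-C7 is about -165°, at the top of the barrier -60°, in the final form about 0°. At the top of the barrier both groups on N4 lean toward O6, one on each face of the carbonyl plane. Just one of the two paths over the top was calculated.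

Then the rings join in. A turn about C7-N4 comes with the motion. The tilt about C7-N4, counted from flat, is about 40° in the starting form, about 40° at the top of the barrier and about 10° in the final form. A turn about C1-C2 comes with the motion. The departure from flat about C1-C2 is about 35° in the starting form, about 5° at the top of the barrier and about 25° in the final form. A last note on my numbers. The potential approximates ωB97M-V in def2-TZVPD.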